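`C[C:6]1=[C:8](c2ccncc2)[N:4](C)[C:7](=[O:3])[C:9]1=O`

The bonds that have to break are N4-C7 and C7-C9, in this reaction: `C[C:6]1=[C:8](c2ccncc2)[N:4](C)[C:7](=[O:3])[C:9]1=O>>C[C:6](/[C:8](c1ccncc1)=[N:4]/C)=[C:9]=O.[C-:7]#[O+:3]`.

The step drawn here, read from left to right, is a loss of carbon monoxide from a pyrrole-2,3-dione to an imidoylketene.

On the left stands one molecule, `C[C:6]1=[C:8](c2ccncc2)[N:4](C)[C:7](=[O:3])[C:9]1=O`, with a five-membered ring made of N4, C7, C9, C6 and C8. C7 is a carbonyl carbon bearing O3, bonded to the ring nitrogen N4 on one side and to C9 on the other. C9 is a second carbonyl carbon, and its other ring neighbour is C6. C6 carries a methyl group and is double-bonded to C8. C8 carries a pyridine ring, joined through the carbon para to the pyridine nitrogen, and is bonded to N4, which carries a methyl group.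

On the right stand two molecules: the open-chain `C/[N:4]=[C:8](/[C:6](C)=[C:9]=O)c1ccncc1` and carbon monoxide, `[C-:7]#[O+:3]`, made of C7 and O3. No pair of atoms is joined on the product side that was unjoined in the reactant; the new bonding lies between atoms that were already neighbours. N4-C8 rises to a double bond, and C8 is now an imine carbon. C9-C6 rises to a double bond, and C9 is now the central carbon of the ketene, with C6 on one side and its oxygen on the other. C6-C8 drops to a single bond and links the imine carbon to the ketene. C7-O3, drawn double in the ring, is drawn triple in carbon monoxide, with a formal negative charge on C7 and a formal positive charge on O3.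

The energies are electronic, in the gas phase; by reaction energy is meant the difference between the separate, relaxed molecules of the two sides; only the level of the energy changes: the geometries are those of B3LYP-D3(BJ)/def2-SVP. For this step the calculation gives a reaction energy of 38.4 kcal/mol at B3LYP/def2-SVP and of 42.2 kcal/mol at B3LYP-D3(BJ)/def2-SVP: a shift of +3.8 kcal/mol. For this class (226 counted steps), the median shift is +3.9 kcal/mol, with eight of ten between +3.4 kcal/mol and +4.2 kcal/mol; this step is among those counted and lies inside that span. For a further step in this class, the estimate of the reaction energy at B3LYP-D3(BJ)/def2-SVP is the value at B3LYP/def2-SVP plus 3.9 kcal/mol, with a margin of 0.5 kcal/mol (how far the span above reaches from its median); what the margin covers is the shift's spread among the counted steps, not the error of either level. For this step the rule yields 38.4 kcal/mol plus 3.9 kcal/mol, that is 42.3 kcal/mol; at B3LYP-D3(BJ)/def2-SVP the calculation gives 42.2 kcal/mol, a gap of 0.1 kcal/mol, inside the margin. This step's reaction energy is better taken from ωB97M-V/def2-TZVP, which on the same geometries gives +31.7 kcal/mol.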